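Notes to self on the ring contraction `C[n:8]1[cH:5][n:4][cH:3][c:9]1O>>C/[N:8]=[C:9](\O)[CH:3]1[N:4]=[CH:5]1`. Start with what sits where. The reactant `C[n:8]1[cH:5][n:4][cH:3][c:9]1O` is a five-membered ring. N8 carries the methyl group, C9 carries the hydroxyl group, and C5 and C3 each carry one hydrogen, with N4 between them. C5-C3 forms and N8-C5 breaks. That leaves C3, N4 and C5 as a three-membered ring hanging on C9, while N8 ends outside any ring, drawn with a double bond to C9.

Before any numbers, the view from the structures alone. The forecaster pictured C5 sliding from N8 over to C3 along N4. It reasoned that the reactant gives up a comfortable ring for a small one, so the climb should be very costly. The forecaster thought that the hydroxyl and methyl groups would give little help against that cost. For the geometry it expected the new bond to be on its way but incomplete at the saddle point. The breaking bond should be stretched a good deal by then, the forecaster argued, and it reasoned that bond order decays quickly with stretching. The forecaster judged that the breaking bond would be the further along of the two.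

Now the saddle point itself. The optimised structure has 1.73 Å for C5-C3 and 1.60 Å for N8-C5 at the transition state. For reference, the contacts at the two ends of the path are N8-C5 measuring 1.38 Å at the reactant end of the path and C5-C3 measuring 1.45 Å at the product end of the path. On the new bond, the blind forecast of 1.80 Å for C5-C3 at the transition state was 0.07 Å too long, which counts as a hit. The forecast of 2.00 Å for N8-C5 was 0.40 Å too long.

How far has each bond come? A note on definitions: charges are IAO charges and bond orders are Wiberg bond orders in the IAO basis, at B3LYP-D3(BJ)/def2-SVP. C5-C3 stands at 48% of its change in bond order at the transition state, and N8-C5 stands at 38% of its change in bond order. As for which of the two is ahead, the blind forecast that N8-C5 would be further along than C5-C3 at the transition state has the numbers leaning against it: they put C5-C3 ahead, though not by enough on every measure for a firm call. Location along the path: this is a central transition state, and the path runs in one stage.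

Where does the charge go as C5 leaves N8? The nitrogen shows -0.10 e on N8 at the reactant end of the path and -0.32 e on N8 at the transition state. The carbon shows 0.02 e on C5 at the reactant end of the path and 0.22 e on C5 at the transition state.

Energies come next, and the convention is this: what follows is electronic energy at ωB97M-V/def2-TZVP on geometries from B3LYP-D3(BJ)/def2-SVP in the gas phase wherever nothing else is named, with each barrier counted from the minimum at the reactant end of the path. The step ends at a reaction energy of 47.8 kcal/mol in electronic energy between the minima at the two ends of the path at ωB97M-V/def2-TZVP//B3LYP-D3(BJ)/def2-SVP in the gas phase. The calculation finds a barrier of 96.9 kcal/mol in electronic energy above the minimum at the reactant end of the path at ωB97M-V/def2-TZVP//B3LYP-D3(BJ)/def2-SVP in the gas phase. Concerning that height, the blind forecast of 68.0 kcal/mol for the barrier in electronic energy above the minimum at the reactant end of the path at ωB97M-V/def2-TZVP//B3LYP-D3(BJ)/def2-SVP in the gas phase was 28.9 kcal/mol too low.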